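`C(=C\c1c[cH:9][c:4](c(c1)F)[NH:7][C:6]([C:8]1(CCC1)[NH:1]C(c1cc2n(C)c(-c3ncccc3)c(C3CCCC3)c2cc1)=[O:2])=[O:5])/C(=O)O`

The moving part is the bond C6-N7, which ties the carbonyl carbon C6, itself attached to the cyclobutane carbon C8, to N7 and, through N7-C4, to the fluorinated aryl ring. C8 also carries N1, whose amide carbonyl holds O2.

`C(=C\c1c[cH:9][c:4](c(c1)F)[NH:7][C:6]([C:8]1(CCC1)[NH:1]C(c1cc2n(C)c(-c3ncccc3)c(C3CCCC3)c2cc1)=[O:2])=[O:5])/C(=O)O`

What happens here is a turn about the carbon-nitrogen bond of an N-aryl amide. At the outset C4 stands on the side of O5, and at the finish H7 does. Both geometries and energies were produced by OrbMol v2, which is a neural network potential.

The forecaster, given the drawing, the type of step and a note on the start but no number, took the start for an extended anilide, with the ring lying almost flat against the amide plane, the ortho fluorine beside H7, the hydrogen on C9 touching O5, and H7 reaching back towards the other amide for a loose hydrogen bond. It judged that the swap pressed the aryl ring against the crowded quaternary carbon C8, forcing the ring out of plane at the cost of conjugation and both ortho contacts, and it placed the end clearly uphill, more than for a simple anilide. For the barrier it began from an ordinary secondary amide in the gas phase and reasoned that the aryl ring shared the nitrogen lone pair, while the para acrylic acid and the ortho fluorine pulled on it further and weakened its donation to the carbonyl. It added that strain from C8 lifted the start a little and eased once the plane broke, and it let both arguments take the barrier below the amide value. At the saddle it pictured the lone pair out of overlap with the carbonyl and the nitrogen pyramidalizing, with the axis stretching, though the remaining aryl conjugation held this back a little.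

The measure is gas-phase electronic energy, from the starting form. The computation finds a climb of 20.0 kcal/mol to the saddle point. The path started from one starting conformer. The guess for the barrier, 16.0 kcal/mol, proved 4.0 kcal/mol too low. The second minimum sits 14.0 kcal/mol above the first, which leaves 6.0 kcal/mol for the reverse step. The guess of 6.0 kcal/mol for end minus start ended up 8.0 kcal/mol too low. C6-N7 moves from 1.36 Å through 1.43 Å at the top to 1.38 Å. The forecast of 1.43 Å for the axis at the transition state met the computed value. At the top the torsion O5-C6-N7-H7 comes to 60°; it is about 180° at the outset and about 10° at the finish. The torsion O5-C6-N7-C4 reads -90° at the top, against about 5° at the outset and about 175° at the finish. At the top the angle sum at N7 comes to about 355°; it is 360° at the outset and 358° at the finish. At the top C6-O5 stands at 1.20 Å; it is 1.22 Å at the outset and 1.21 Å at the finish. The distance H7···O2 runs from 1.9 Å at the outset to 2.7 Å at the top and to 4.4 Å at the finish. OrbMol v2 mimics ωB97M-V with def2-TZVPD. A turn about C8-C6 comes with the motion: the torsion N1-C8-C6-O5 passes from about -115° at the outset to -54° at the top and to about -20° at the finish. The group joined through N7-C4 turns as well: at the top the departure from flat about N7-C4 comes to about 5°; it is about 5° at the outset and about 80° at the finish. Just one of the two ways over the top was calculated.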